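`COC(=O)[N-:2][N+:7](C)=[CH2:8].CO[C:5](C)=[CH2:3]`

Bonds to make are C8-C3 and N2-C5, in this drawing: `COC(=O)[N-:2][N+:7](C)=[CH2:8].CO[C:5](C)=[CH2:3]>>COC(=O)[N:2]1[N:7](C)[CH2:8][CH2:3][C@@:5]1(C)OC`. As drawn, from left to right, this step is a 1,3-dipolar cycloaddition of an azomethine imine to an alkene. What goes is one bond out of each of the two double bonds: C8-N7 drops to a single bond, and C3-C5 drops to a single bond. The molecule on the left is the azomethine imine, an open chain of N2, N7 and C8. N2 carries the formal negative charge and a methoxycarbonyl group. N7, the middle atom, carries the formal positive charge and a methyl group. C8 is a methylene end. The second molecule is the alkene: C3 is its methylene end, and C5 carries a methoxy group and a methyl group. The product side is one molecule, a pyrazolidine, which is a saturated ring of five atoms with two neighbouring nitrogens. It carries no formal charges. C8 and C3 are now two ring methylene groups joined to each other. C5 bears four different groups, namely N2, C3, the methoxy group and the methyl group, and it is drawn as a stereocentre of one configuration. One set of geometries, optimised at B3LYP-D3(BJ)/def2-SVP, serves both levels; reaction energies are differences between the separate, relaxed molecules of the two sides; the comparison is of electronic energies in the gas phase. For this step the calculation gives a reaction energy of -46.5 kcal/mol at B3LYP-D3(BJ)/def2-SVP and of -48.3 kcal/mol at ωB97M-V/def2-TZVP; that is a shift of -1.8 kcal/mol. Among the 238 steps counted for this class, the median shift is -1.9 kcal/mol and eight of ten fall between -2.9 kcal/mol and -0.7 kcal/mol; this step, one of those counted, lies inside that span. For a further step of this class, its reaction energy at B3LYP-D3(BJ)/def2-SVP less 1.9 kcal/mol stands for the one at ωB97M-V/def2-TZVP, allowing 1.2 kcal/mol, that span's farthest reach from its median; the margin is on the shift between the two levels alone, not on how accurate either level is. Worked on this step, -46.5 kcal/mol less 1.9 kcal/mol makes -48.4 kcal/mol; at ωB97M-V/def2-TZVP the calculation gives -48.3 kcal/mol, 0.1 kcal/mol away, inside the margin.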